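`Br[c:4]1[cH:1][cH:2]o[cH:3]1.C/[CH:7]=[CH:5]/C#N`

Two bonds have to be made: C2-C5 forms and C3-C7 forms. They join the two carbon atoms next to the ring oxygen of `Br[c:4]1[cH:1][cH:2]o[cH:3]1` to the two alkene carbon atoms of `C/[CH:7]=[CH:5]/C#N`. Bromine stands on C4, the neighbour of C3. The cyano group stands on C5 and the methyl group on C7. Inside the furan ring, C2-C1 drops to a single bond and C4-C3 drops to a single bond, while C1-C4 rises to a double bond. In the alkene, C5-C7 drops to a single bond. The product `C[C@@H:7]1[C@H:3]2O[C@H:2]([CH:1]=[C:4]2Br)[C@H:5]1C#N` is a bicycle in which the oxygen bridges C2 and C3. At the saddle point the reacting atoms form a ring of six atoms, and the arrangement is exo.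

The saddle point and the minima on both sides were optimised at B3LYP-D3(BJ)/def2-SVP in the gas phase; each other level enters as a single point on these structures. How high is the barrier, and how far does the number depend on the level that is named with it? For what comes next, energies are given in electronic energy at B3LYP-D3(BJ)/def2-SVP in the gas phase, unless something else is named, and a barrier is counted from the separated molecules.

The shifts come before the barriers. One question concerns the dispersion term by itself: at B3LYP-D3(BJ)/def2-SVP, in electronic energy, the D3(BJ) dispersion term lowers the barrier, counted from the separated molecules, by 9.6 kcal/mol. What does the other basis set do when the same functional with the same dispersion term is kept? The calculation finds that in electronic energy in the gas phase, the change from B3LYP-D3(BJ)/def2-SVP to B3LYP-D3(BJ)/def2-TZVP//B3LYP-D3(BJ)/def2-SVP raises the barrier, counted from the separated molecules, by 3.6 kcal/mol. What does the next level in the series do to the number? In electronic energy in the gas phase, the change from B3LYP-D3(BJ)/def2-SVP to M06-2X/def2-TZVP//B3LYP-D3(BJ)/def2-SVP raises the barrier, counted from the separated molecules, by 3.5 kcal/mol. One level remains. In electronic energy in the gas phase, the change from B3LYP-D3(BJ)/def2-SVP to PBE0-D3(BJ)/def2-TZVP//B3LYP-D3(BJ)/def2-SVP moves the barrier, counted from the separated molecules, by 1.0 kcal/mol, which counts as about the same.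

Now the barriers themselves, each tied to its level: keeping the structures of the saddle point and of the minima on both sides as B3LYP-D3(BJ)/def2-SVP gave them, the barrier in electronic energy above the separated molecules in the gas phase is 17.5 kcal/mol at B3LYP-D3(BJ)/def2-SVP, 27.1 kcal/mol at B3LYP/def2-SVP, 21.2 kcal/mol at B3LYP-D3(BJ)/def2-TZVP, 21.0 kcal/mol at M06-2X/def2-TZVP and 16.6 kcal/mol at PBE0-D3(BJ)/def2-TZVP.

What does each level say about the energy of the bicycle against the two separate starting molecules? The geometry's own level yields a reaction energy in electronic energy between the separate, relaxed molecules of the two sides at B3LYP-D3(BJ)/def2-SVP in the gas phase that comes to -9.2 kcal/mol. With the dispersion term left out, the single points give a reaction energy in electronic energy between the separate, relaxed molecules of the two sides at B3LYP/def2-SVP//B3LYP-D3(BJ)/def2-SVP in the gas phase that comes to 0.0 kcal/mol. For the next level the result is a reaction energy in electronic energy between the separate, relaxed molecules of the two sides at B3LYP-D3(BJ)/def2-TZVP//B3LYP-D3(BJ)/def2-SVP in the gas phase that comes to -5.0 kcal/mol. Then comes a reaction energy in electronic energy between the separate, relaxed molecules of the two sides at M06-2X/def2-TZVP//B3LYP-D3(BJ)/def2-SVP in the gas phase that comes to -10.6 kcal/mol. The series closes with a reaction energy in electronic energy between the separate, relaxed molecules of the two sides at PBE0-D3(BJ)/def2-TZVP//B3LYP-D3(BJ)/def2-SVP in the gas phase that comes to -15.2 kcal/mol.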